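In the drawn reaction `CC1O[C:2](C)(C)[C:5]1(O)[OH:7]>>CC(O[CH:2](C)C)[C:5](O)=[O:7]`, C5 bears two hydroxyl groups and is bonded to C2, which bears two methyl groups. This step is classed by the bonds that change in it: a carbon-hydrogen bond forms, a carbon-carbon bond breaks, a hydrogen-oxygen bond breaks and a carbon-oxygen single bond becomes a double bond; the other members are steps that start from one molecule, taken from two public data sets and computed anew, that share this pattern. In the steps of one class the same bonds change and the same ones share an atom; the members have at most 10 non-hydrogen atoms. The reactant is an oxetane: a ring of four atoms, one oxygen and three carbons. C2 is bonded to the ring oxygen, and C5 to a ring carbon that bears a methyl group and a hydrogen; that carbon closes the ring through the same oxygen. Neither C2 nor C5 bears a hydrogen. O7 is one of the two hydroxyl oxygens on C5, and H7 is its hydrogen. In the step, C2-C5 breaks, which opens the ring, and O7-H7 breaks. C2-H7 forms, and C5-O7 rises to a double bond. At the saddle point, H7, O7, C5 and C2 form a ring of four reacting atoms. The product is an open chain: C2, now bearing the former H7, is the central carbon of an isopropyl group on the ether oxygen, and C5 is the carbon of a carboxylic acid group with O7 as its carbonyl oxygen. In this class one molecule passes through the saddle point; level, geometries and harmonic frequencies: B3LYP-D3(BJ)/def2-SVP, gas phase; both barriers count from the minimum at the reactant end of the path. At absolute zero the vibrations still hold energy, the zero-point energy; its change up to the saddle point corrects the electronic barrier. -3.9 kcal/mol: that is the correction of this step, whose barrier is 64.6 kcal/mol in electronic energy and 60.7 kcal/mol with zero-point energy. -4.9 kcal/mol is the median correction over 191 of the class's steps, and -5.7 kcal/mol to -3.9 kcal/mol holds four in five of them; the step told here lies at the upper end of that range. With 4.9 kcal/mol taken off, the electronic barrier met the barrier with zero-point energy within 1.0 kcal/mol in at least four of five counted steps; the same serves for a further step of the class. What the median correction gives here, 59.7 kcal/mol, misses the computed 60.7 kcal/mol by 1.0 kcal/mol: inside the margin.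

How often such an estimate holds was counted on some computed cases of the class; for further cases it may hold less often.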